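`[CH2:5]=[O+:8][O-:6].CC(C)(C)OC(=O)[CH:3]=[CH2:1]`

Here is the step as drawn, with a tert-butyl ester group on C3 and two hydrogens on the terminal alkene carbon C1: `[CH2:5]=[O+:8][O-:6].CC(C)(C)OC(=O)[CH:3]=[CH2:1]>>CC(C)(C)OC(=O)[C@H:3]1[O:6][O:8][CH2:5][CH2:1]1`. As drawn, from left to right, this step is a 1,3-dipolar cycloaddition of a carbonyl oxide to an alkene. On the left stand two molecules. The carbonyl oxide `[CH2:5]=[O+:8][O-:6]` is a chain of three heavy atoms, with two hydrogens on the carbon C5, a formal positive charge on the middle oxygen O8 and a formal negative charge on the end oxygen O6. The alkene `[CH2:1]=[CH:3]C(=O)OC(C)(C)C` is tert-butyl acrylate: C1 and C3 are the two carbons of its double bond, and C3 carries one hydrogen beside the ester group. On the right stands one molecule, `CC(C)(C)OC(=O)[C@@H:3]1[CH2:1][CH2:5][O:8][O:6]1`, with a five-membered ring of three carbons and two oxygens, the two oxygens bonded to each other. Two bonds are new on the product side. C5-C1 joins the carbon of the carbonyl oxide to the terminal carbon of the alkene, and O6-C3 joins the end oxygen to the carbon that bears the ester group. C5-O8 drops to a single bond, and C1-C3 drops to a single bond. O6 and O8 carry no formal charge in the product. C3 is drawn there as a stereocentre with one definite configuration. A single level serves throughout, B3LYP-D3(BJ)/def2-SVP in the gas phase, for geometries and harmonic frequencies too; the class is one in which two molecules become one; for both reaction energies the reactant side's energy is taken off the product side's: a difference between the separate, relaxed molecules of the two sides. In electronic energy the reaction energy is -65.4 kcal/mol, with zero-point energy -60.3 kcal/mol: this step's correction comes to +5.1 kcal/mol. The correction is a change in zero-point energy, the energy that every vibration keeps even at absolute zero: one molecule made from two has more vibrations than the two had together. Taking every class together, over 22,029 computed steps in which two molecules become one, none larger than 28 non-hydrogen atoms, the corrections centre on a median of +4.5 kcal/mol, with four in five between +3.4 kcal/mol and +5.6 kcal/mol; for a step whose class is not counted, that gives: electronic reaction energy plus 4.5 kcal/mol, margin 1.1 kcal/mol. That margin comes from the classes counted, most of them cycloadditions, and holds less often outside them. Within the class, over 241 counted steps, the correction has its median at +5.1 kcal/mol; +4.5 kcal/mol to +5.5 kcal/mol holds four of five; this step's own correction lies inside that range. For a further step of the class: add 5.1 kcal/mol to its electronic reaction energy to obtain the one with zero-point energy; margin 0.6 kcal/mol, that range's farthest reach from its median; both margins are on the correction between the two kinds of energy, neither on the level's own error. For this step the count of molecules alone leads to -60.9 kcal/mol, the calculation to -60.3 kcal/mol: a gap of 0.6 kcal/mol, inside the count's margin of 1.1 kcal/mol. With the class's median, -65.4 kcal/mol plus 5.1 kcal/mol, the estimate for this step, -60.3 kcal/mol, meets the computed value to the tenth; here the class's rule comes nearer.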